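`Fc1ccccc1[C:8]#[N+:9][O-:7].C1CC1[C:6]#[CH:3]>>Fc1ccccc1-[c:8]1[n:9][o:7][cH:3][c:6]1C1CC1`

`Fc1ccc([C:8]#[N+:9][O-:7])cc1.C1CC1[C:6]#[CH:3]>>Fc1ccc(-[c:8]2[n:9][o:7][cH:3][c:6]2C2CC2)cc1`

Read from left to right, both reactions drawn here are of one class: each is a 1,3-dipolar cycloaddition of a nitrile oxide to an alkyne.

What stays the same in both reactions is the alkyne, ethynylcyclopropane: a terminal triple bond C6-C3, with a three-membered carbon ring on C6 and a hydrogen on C3. The other partner in each reaction is an aryl nitrile oxide, a chain of three atoms, C8, N9 and O7, with a triple bond C8-N9, a positive formal charge on N9 and a negative formal charge on O7. In the 2-fluorophenyl member and the 4-fluorophenyl member alike, two new bonds form: C8-C6 and O7-C3. Neither drawing breaks a bond outright. C6-C3 and C8-N9 are triple bonds in the reactants and ring bonds in the product.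

The one group that is changed is the group on C8, an atom that gains a bond. In both reactions it is a fluorophenyl ring joined to C8 through one ring carbon, and the change is where the fluorine stands on that ring. In the 2-fluorophenyl member the fluorine is on the ring carbon next to the one bonded to C8. In the 4-fluorophenyl member it is on the ring carbon opposite that one. Each product is an isoxazole, a five-membered ring of C8, N9, O7, C3 and C6, with the fluorophenyl group on C8, the cyclopropyl ring on C6 and a hydrogen on C3.

Electronic energy and the level B3LYP-D3(BJ)/def2-SVP apply to every barrier here; no lower barrier is named where the two lie within 1.0 kcal/mol; both media use one set of geometries, optimised in the gas phase; both members' barriers are counted from the separated molecules.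

For the 2-fluorophenyl member the barrier in the gas phase is 11.3 kcal/mol, for the 4-fluorophenyl member it is 11.8 kcal/mol; the gap, 0.5 kcal/mol, is too close to call.

The barriers in a conductor-like polarizable continuum model of acetonitrile are 12.7 kcal/mol for the 2-fluorophenyl member and 13.8 kcal/mol for the 4-fluorophenyl member; between the two lies a gap of 1.1 kcal/mol, the 2-fluorophenyl member being the lower.

From the gas phase to the conductor-like model of acetonitrile the 2-fluorophenyl member's barrier moves by +1.4 kcal/mol and the 4-fluorophenyl member's by +2.0 kcal/mol; the 4-fluorophenyl member's barrier less the 2-fluorophenyl member's makes a gap of +0.5 kcal/mol before the change and of +1.1 kcal/mol after, a move of 0.6 kcal/mol.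

Across 182 counted pairs of 139 reactions in this class, a gap moves by 0.3 kcal/mol in the median where a barrier moves by 2.0 kcal/mol (sizes alone), and by 0.9 kcal/mol or less in eight pairs of ten; the order that is called in the gas phase, in 99 pairs, stands in the conductor-like model of acetonitrile in 86, is turned round in none and is too close to call in 13; this pair is among those counted.

If a further pair of this class is in question, what the gap is in the gas phase serves as the estimate in the conductor-like model of acetonitrile, and eight of ten stay within 0.9 kcal/mol of that; a single barrier is another matter: its median move, 2.0 kcal/mol, is at least twice the gap's, 0.3 kcal/mol; these numbers are on the change of medium alone, not on how true the continuum model is.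

Here the gap moves by 0.6 kcal/mol, which is within the allowance of 0.9 kcal/mol; in the gas phase the two are too close to call; in the conductor-like model of acetonitrile the 2-fluorophenyl member has the lower barrier.

How often such an estimate holds was counted on some computed cases of the class; for further cases it may hold less often.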